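`COC(OC)[CH2:2][CH2:5][Se@:3](C)=[O:8]`

Which of the bonds H2-O8, H2-C2 and C5-Se3 have to be made, and which broken, in `COC(OC)[CH2:2][CH2:5][Se@:3](C)=[O:8]>>COC(OC)[CH:2]=[CH2:5].C[Se:3][OH:8]`? As drawn, from left to right, this step is a selenoxide syn elimination.

What changes between the named atoms? One bond forms: H2-O8. Two bonds break: H2-C2 and C5-Se3. The fourth change lies between the two carbons, where C2-C5 rises to a double bond, and the last between selenium and oxygen, where Se3-O8 drops to a single bond.

What is the reactant? `COC([CH2:2][CH2:5][Se@:3](C)=[O:8])OC` is a single open-chain molecule. At one end of its chain stands a carbon that bears two methoxy groups and one hydrogen. That carbon is joined to C2, a methylene carbon, and C2 is joined to C5, a second methylene carbon. C5 is bonded to Se3.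

What sits at the selenium? As drawn, Se3 bears three groups: C5, a methyl group and O8, which is drawn with a double bond to it. The selenium is drawn as a stereocentre. O8 has no neighbour other than Se3 and carries no hydrogen.

Where does the transferred hydrogen start, and where does it end? H2 is one of the two hydrogens on C2, the carbon next to C5. It ends on O8, the oxygen on Se3.

What comes out? Two molecules do. In `[CH2:5]=[CH:2]C(OC)OC` the new double bond joins C2 and C5; C2 now bears one hydrogen and the carbon with the two methoxy groups, and C5 bears two hydrogens. In `C[Se:3][OH:8]` Se3 has lost C5, and O8 now bears the former H2.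

Counted from the reactant at its lowest located minimum: electronic energies, gas phase, geometries from B3LYP-D3(BJ)/def2-SVP throughout. This step's barrier reads 19.2 kcal/mol at B3LYP-D3(BJ)/def2-SVP and 20.9 kcal/mol at B3LYP-D3(BJ)/def2-TZVP, a move by +1.7 kcal/mol. The class's own record, 57 steps computed alike: a median move of +2.6 kcal/mol, eight of ten from +1.7 kcal/mol to +3.2 kcal/mol: this step lies at the lower edge of that span. Add the class's median to a barrier at B3LYP-D3(BJ)/def2-SVP: in eight of ten or more of these steps the sum lay within 0.9 kcal/mol of the barrier at B3LYP-D3(BJ)/def2-TZVP; on a next step of the class allow for as much. On this step itself 19.2 kcal/mol with the median added gives 21.8 kcal/mol, 0.9 kcal/mol from the 20.9 kcal/mol at B3LYP-D3(BJ)/def2-TZVP: within that allowance; taken as it is, the barrier at B3LYP-D3(BJ)/def2-SVP misses that at B3LYP-D3(BJ)/def2-TZVP by 1.7 kcal/mol; this step is itself among the 57 steps counted.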